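`[c:5]1(-[c:6]2[cH:4]ccc[c:11]2[CH3:1])[c:3](=[O:9])c2ccc(cc2o[c:2]1[C:7]([F:8])(F)F)O`

The groups that flank the single bond C6-C5 belong to separate ring systems, and the whole molecule is drawn here: `[c:5]1(-[c:6]2[cH:4]ccc[c:11]2[CH3:1])[c:3](=[O:9])c2ccc(cc2o[c:2]1[C:7]([F:8])(F)F)O`. The neural network potential OrbMol v2 supplied both energies and geometries. of the four atoms beside the axis, C2 bears a trifluoromethyl group, C3 bears a carbonyl oxygen, C11 bears a methyl group and C4 bears a hydrogen. C5, C2 and C3 lie in a six-membered ring that also holds a ring oxygen and is fused to a benzene ring, and the hydroxyl group on that benzene ring sits at the far edge of the core, remote from the moving bond. C6 lies in a separate benzene ring joined to the core through C6-C5 alone, and its methyl group is its one substituent apart from the core. What happens here is a biaryl-type turn through the plane. The bonding stays the same from start to end, and both ends are drawn alike.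

The drawing leaves several matters open. Which atoms of the benzene ring face which atoms of the core as the rings pass each other? How far from a common plane do the rings stand at each stage? Which contacts tighten at the top, and does the trifluoromethyl group take part? What does the passage cost, and do the ends lie level?

In the flat form C11 lines up with C3, and C4 with C2. The potential was trained to match ωB97M-V with def2-TZVPD. The ring planes give the shape at the three points. The angle between the two ring planes reads 4° at the top, against about 75° at the outset and about 70° at the finish. The torsion angle C11-C6-C5-C2 is 179° at the top. The methyl edge supplies the first contact. At the top, where C11 meets C3, H1···O9 is down to 2.25 Å. The opposite edge supplies a second. At the top, where C4 meets C2, H4···F8 is down to 2.15 Å. The bonds around the axis answer as well. The angle C11-C6-C5 goes from 120° through 125° at the top to 121°. At the outset C6-C5 is 1.49 Å, at the top 1.50 Å, at the finish 1.49 Å. C2-C7 turns as well on the way, and at the top the dihedral angle C5-C2-C7-F8 comes to 97°.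

Energies are gas-phase electronic energy, counted from the first minimum, if nothing else is said. The passage over the top costs a 25.8 kcal/mol barrier in electronic energy. The barrier is that of a single initial conformer. With thermal terms added, the same passage carries a free energy barrier of 27.6 kcal/mol at 298 K (low modes treated after Grimme). End minus start comes to 0.0 kcal/mol in electronic energy, and the two count as level. In free energy at 298 K the end lies at -0.1 kcal/mol against the start. Only this passage was computed, not the one that brings C11 past C2.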